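Let us put the step on the board as drawn: `COC(=O)C[N:3]=[N+:6]=[N-:9].CC[C:1](C)=[CH2:8]>>CC[C@:1]1(C)[N:3](CC(=O)OC)[N:6]=[N:9][CH2:8]1`. On the left, N3 of the azide carries a methylene group, and that methylene is joined to the ester group. N6 sits in the middle of the chain, and N9 is its free end. On the alkene, C1 carries a methyl group and an ethyl group, while C8 is a bare methylene end.

The step drawn here, read from left to right, is a 1,3-dipolar cycloaddition of an azide to an alkene.

Reading the two sides against each other, N3-C1 forms and N9-C8 forms. C1-C8 drops to a single bond, and so does N3-N6. The product holds a ring of five atoms: C1, N3, N6, N9 and C8. The transition state of the calculation has these same five reacting atoms in a ring.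

Three things stay open for us. How high does the saddle point stand? From where do we count it? And how far does the figure move when we change the method for the energy and hold the structures as they are?

We settle the terms here: unless the sentence names something else, read every energy as electronic energy at ωB97M-V/def2-TZVP on geometries from B3LYP-D3(BJ)/def2-SVP in the gas phase and every barrier as measured from the separated molecules. On that footing the calculation finds a 19.9 kcal/mol barrier in electronic energy above the separated molecules at ωB97M-V/def2-TZVP//B3LYP-D3(BJ)/def2-SVP in the gas phase.

Now the starting point. The two partners also form a complex, and that minimum offers a zero of its own. Take the complex as the zero, and the same saddle point carries a 23.5 kcal/mol barrier in electronic energy above the complex of the two partners at ωB97M-V/def2-TZVP//B3LYP-D3(BJ)/def2-SVP in the gas phase. For the method that built the geometries, counted from the complex of the two partners the barrier in electronic energy at B3LYP-D3(BJ)/def2-SVP in the gas phase is 6.1 kcal/mol higher than counted from the separated molecules. Keep basis-set superposition in mind: with a double-zeta basis, partners that sit close use each other's basis functions, so the complex and the saddle point both come out a few kcal/mol too low relative to the separated molecules.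

Let us go back to the separated molecules and leave every structure untouched. Only the method for the energy changes now. Keeping the structures of the saddle point and of the minima on both sides as B3LYP-D3(BJ)/def2-SVP gave them, the barrier in electronic energy above the separated molecules in the gas phase is 13.1 kcal/mol at B3LYP-D3(BJ)/def2-SVP, 19.0 kcal/mol at M06-2X/6-311+G(d,p), 21.7 kcal/mol at ωB97X-D/def2-TZVP and 19.9 kcal/mol at ωB97M-V/def2-TZVP.

How far does each method stand from the one that built the geometries? For the first comparison, with B3LYP-D3(BJ)/def2-SVP as the reference, M06-2X/6-311+G(d,p)//B3LYP-D3(BJ)/def2-SVP gives a barrier, counted from the separated molecules, that is 5.9 kcal/mol higher, in electronic energy in the gas phase. We write the second one beneath it: with B3LYP-D3(BJ)/def2-SVP as the reference, ωB97X-D/def2-TZVP//B3LYP-D3(BJ)/def2-SVP gives a barrier, counted from the separated molecules, that is 8.6 kcal/mol higher, in electronic energy in the gas phase.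

Where does the step lead once the ring has closed? The path shows a reaction energy of -22.4 kcal/mol in electronic energy between the minima at the two ends of the path at B3LYP-D3(BJ)/def2-SVP in the gas phase. It also shows a reaction energy of -27.1 kcal/mol in electronic energy between the minima at the two ends of the path at ωB97M-V/def2-TZVP//B3LYP-D3(BJ)/def2-SVP in the gas phase.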